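`N[C:4](=O)[N+:6]([C:8](=[CH2:5])[CH2-:7])=[CH2:2]`

In step 1 C7-C4 forms and C4-N6 breaks. The starting molecule is `C=C([CH2-])[N+](=C)C(N)=O`, with labels `N[C:4](=O)[N+:6]([C:8](=[CH2:5])[CH2-:7])=[CH2:2]`. At its centre stands the nitrogen N6, which carries a formal positive charge and has three neighbours: the methylene carbon C2, held by a double bond, the carbonyl carbon C4 of a carbamoyl group, and the carbon C8. C8 in turn bears two terminal methylene carbons, C5 by a double bond and C7 by a single bond. C7 carries the formal negative charge. C4 is bonded to an amino group and to an oxygen besides N6. Between C7 and C4 stand C8 and N6. With the new bond from C7 to C4 in place and the bond from C4 to N6 gone, the carbamoyl group stands on carbon, and the nitrogen is left with two neighbours. What that leaves behind is `C=NC(=C)CC(N)=O`, with labels `N[C:4](=O)[CH2:7][C:8](=[CH2:5])[N:6]=[CH2:2]`. In this product C7 is a methylene group between C8 and C4, and N6 is bonded singly to C8 and doubly to C2. Both formal charges of the reactant have vanished from the drawing. Three further bonds are drawn alike on both sides: C7-C8 single, C2-N6 double, C8-C5 double. How do all these bonds stand at the saddle point? Throughout, by bond order is meant the Wiberg bond order in the IAO basis, by charge the IAO charge, at B3LYP-D3(BJ)/def2-SVP on the data set's geometries. The two reacting bonds appear as C7-C4 at 2.17 Å and C4-N6 at 1.61 Å at the saddle point of step 1. The corresponding bond orders are a C7-C4 bond order of 0.36 and a C4-N6 bond order of 0.69. The three bonds drawn alike show a C7-C8 bond order of 1.18, a C8-C5 bond order of 1.76 and a C2-N6 bond order of 1.73. How high does this saddle point lie? At B3LYP-D3/TZVP in the gas phase, all energies are electronic energies, without zero-point or thermal corrections; a barrier counts from the molecule before its step, optimised on its own. Bond orders and charges are ours, at B3LYP-D3(BJ)/def2-SVP on the RGD1 data set's geometries; the energies, at B3LYP-D3/TZVP, are the set's own; it tied each saddle point to its reaction by a trained classifier and reports no path followed from any of them at a DFT level. For the shift of the carbamoyl group from nitrogen to carbon the computed result is a barrier of 15.6 kcal/mol for step 1. Beside it stands a reaction energy of -48.4 kcal/mol for step 1.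

An atom keeps its label through the whole chain. Among like atoms of a molecule, which one carries a label on is our convention, no finding. At the neutral product two saddle points are in view: from the product of step 1 the way back is lower than the way on: 64.0 kcal/mol back over step 1's saddle point, 64.6 kcal/mol on over step 2's.

In step 2 C5-N6 forms. In `[CH2:2]=[N:6][C:8](=[CH2:5])[CH2:7][C:4](N)=O` the nitrogen N6 and the methylene carbon C5 are both bonded to C8 and not to each other. A bond between two atoms that share a neighbour closes a ring. The ring has three members, one nitrogen and two carbons. The product is `C=[N+]1C[C-]1CC(N)=O`, with labels `N[C:4](=O)[CH2:7][C-:8]1[CH2:5][N+:6]1=[CH2:2]`. Read off the drawing, C8-C5 drops to a single bond. C8 has three single bonds and a formal negative charge. N6, bonded singly to C8 and to C5 and doubly to C2, has a formal positive charge. The methylene carbon C2 stands outside the ring, and C2-N6 is drawn double on both sides. C8 also bears C7, and C7 bears the carbamoyl group at C4. The charges that the drawing of the reactant lacks are back in the drawing of the product, on N6 and on C8. How far has the ring bond come at the saddle point? There the optimised structure has C5-N6 measuring 1.72 Å at the saddle point of step 2, with a C5-N6 bond order of 0.66. The two neighbouring bonds show a C8-C5 bond order of 1.21 and a C2-N6 bond order of 1.58. The energy of the ring closure comes out as a barrier of 64.6 kcal/mol for step 2. Its balance is a reaction energy of 54.8 kcal/mol for step 2. For the way back, the opening of the ring, the computation finds a reverse barrier of 9.8 kcal/mol for step 2.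

From the first structure to the last, by the labels: C7-C4 and C5-N6 are there at the end and were not at the start; C4-N6 was there at the start and is not at the end.

We have joined these steps, which the data set holds as separate entries: one entry's product is the next entry's reactant, and its energies in the two entries agree within 0.05 kcal/mol. The numbers do not say that a molecule would take this road. Is each saddle point truly tied to the two sides drawn for it? Does the starting molecule have other roads open to it? With the steps laid end to end, every side and every saddle point can be placed on one scale. The height of the second saddle point is built up as follows: the product of step 1 lies 48.4 kcal/mol below the starting molecule; step 2's barrier is 64.6 kcal/mol; so its saddle point lies 16.2 kcal/mol above the starting molecule. The computed scale also has the saddle point of step 1 lying 15.6 kcal/mol above the starting molecule. On the top of the chain: the highest point of this chain is the saddle point of step 2, 16.2 kcal/mol above the starting molecule. At its close, this chain ends 6.4 kcal/mol above the starting molecule. As to the barriers, step 2 has the largest barrier, 64.6 kcal/mol, which is also the largest rise to any later saddle point: judged by electronic energy, it is the slowest step of this chain.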